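In `CC[C:5](=O)[C@:6]1(C)[CH:1]=[CH:7][CH:8]=[CH:9]1>>CC[C:5](=O)[C@H:1]1[C:6](C)=[CH:9][CH:8]=[CH:7]1`, one bond has to be made, C5-C1, and one has to be broken, C5-C6. The step drawn here, read from left to right, is a [1,5]-sigmatropic shift of an acyl group around a cyclopentadiene ring. The reactant, `CC[C:5](=O)[C:6]1(C)[CH:1]=[CH:7][CH:8]=[CH:9]1`, is a cyclopentadiene ring of five carbons, C6, C1, C7, C8 and C9, in which C6 is the one saturated ring atom. C6 carries two groups outside the ring: a methyl group and the acyl group, a propanoyl unit attached through its carbonyl carbon C5, which also bears the oxygen and the ethyl chain. C6 has a stereo mark in the reaction drawing but is not a stereocentre, since only the labels tell its two ring arms apart. The other four ring atoms, C1, C7, C8 and C9, each carry one hydrogen. Their two carbon-carbon double bonds, C1-C7 and C8-C9, are linked through the single bond C7-C8, and the two ends of this diene, C1 and C9, are both bonded to C6. The carbonyl carbon C5 is bonded to C6 on the left of the arrow and to C1 on the right, and these two atoms are direct neighbours in the ring. The acyl group keeps its oxygen and its ethyl chain on C5 throughout. The ring bonds are redrawn as well: C1-C7 drops to a single bond, C8-C9 drops to a single bond, C6-C9 rises to a double bond and C7-C8 rises to a double bond. The product, `CC[C:5](=O)[C@@H:1]1[CH:7]=[CH:8][CH:9]=[C:6]1C`, is again a cyclopentadiene, with C6-C9 and C7-C8 as its double bonds. C1 is now its saturated ring atom and a stereocentre as drawn, bearing one hydrogen and the acyl group, while C6 bears the methyl group alone outside the ring.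

Both barriers count from the reactant at its lowest located minimum, at B3LYP-D3(BJ)/def2-SVP, with geometries and harmonic frequencies of that level, as an ideal gas at 298.15 K and 1 atm; in this class one molecule passes through the saddle point. A Gibbs free energy of activation adds to the electronic barrier the changes in zero-point energy, thermal enthalpy and, times minus the temperature, entropy. The barrier goes from 26.5 kcal/mol in electronic energy to 25.7 kcal/mol in free energy: by -0.8 kcal/mol. In the 145 reactions counted for this class the median correction is -0.6 kcal/mol, four in five from -1.4 kcal/mol to +0.1 kcal/mol; here it lies inside that range. Taking 0.6 kcal/mol off the electronic barrier of each of these reactions gave the one in free energy to within 0.8 kcal/mol in at least four cases in five: the margin to keep. What the median correction gives here, 25.9 kcal/mol, misses the computed 25.7 kcal/mol by 0.2 kcal/mol: inside the margin.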